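Take `CC([CH:4]=[O:3])[CH:2](O)[OH:6]>>CC([CH2:4][OH:3])[C:2](O)=[O:6]`: C4-H2 and O3-H6 have to form, and C2-H2 and O6-H6 have to break. The steps classed with this one are steps that start from one molecule, taken from two public data sets and computed anew; they share one pattern of bonds with it: a carbon-hydrogen bond forms, a hydrogen-oxygen bond forms, a carbon-hydrogen bond breaks, a hydrogen-oxygen bond breaks, a carbon-oxygen single bond becomes a double bond and a carbon-oxygen double bond becomes a single bond. Of a structure only the changing bonds, and which of them have an atom in common, decide on membership; 10 non-hydrogen atoms is the largest member's size.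

What are you looking at in `CC([CH:4]=[O:3])[CH:2](O)[OH:6]`? A central carbon carries a methyl group, a hydrogen and the two reacting carbons, so C2 and C4 stand one carbon apart. C4 is the carbon of an aldehyde group: it holds a double bond to O3 and one hydrogen that carries no label. C2 is the carbon of a geminal diol: it holds H2 and two hydroxyl groups, one of them O6 with H6, the other unlabelled. Where do the two moving hydrogens end up? Each stays within the one molecule: H2 goes from carbon to carbon, and H6 goes from oxygen to oxygen. C2-O6 rises to a double bond, and C4-O3 drops to a single bond. At the saddle point, the reacting atoms form a ring of six atoms. What is new in `CC([CH2:4][OH:3])[C:2](=[O:6])O`? At C2 you now have a carboxylic acid group, with O6 as its doubly bonded oxygen; at C4 you have a methylene group carrying H2 and a hydroxyl group made of O3 and the former H6.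

Geometries from B3LYP-D3(BJ)/def2-SVP; on them electronic energies in the gas phase, barriers from the minimum at the reactant end of the path. From M06-2X/def2-TZVP to ωB97M-V/def2-TZVP this step's barrier goes from 53.1 kcal/mol to 52.0 kcal/mol: by -1.1 kcal/mol. Eight of ten of the 80 steps of its class computed alike show a move between -1.5 kcal/mol and -0.3 kcal/mol, with a median of -0.9 kcal/mol: this step lies inside that span. What carries over to a next step computed alike is the barrier at M06-2X/def2-TZVP plus the class's median, with an allowance of 0.6 kcal/mol, as an estimate of the barrier at ωB97M-V/def2-TZVP: of the steps counted, eight of ten or more bear that out. This step's own barriers, 53.1 kcal/mol at M06-2X/def2-TZVP and 52.0 kcal/mol at ωB97M-V/def2-TZVP, differ by 1.1 kcal/mol; adding the median gives 52.2 kcal/mol and leaves 0.2 kcal/mol: within the allowance. This step is itself among the 80 steps counted.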